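`CC[S@@:6](=O)c1ccccc1Cl.C[C:5](=[O:9])[O:2][OH:1]`

Start with the sulfur. S6 carries an ethyl group, an oxygen drawn double and a benzene ring with a chlorine on the carbon next to the one bonded to S6. In the other molecule, O1 carries H1 and is bonded to O2, and O2 is bonded to C5, which bears a methyl group and O9, drawn double. What has to be known next is where these atoms end up, and the drawing of the whole step says it: `CC[S@@:6](=O)c1ccccc1Cl.C[C:5](=[O:9])[O:2][OH:1]>>CC[S@@:6](=O)(c1ccccc1Cl)=[O:1].C[C:5]([OH:9])=[O:2]`. As drawn, from left to right, this step is an oxidation of a sulfoxide to a sulfone by a peracid.

Two bonds form, S6-O1 and H1-O9, and two break, O1-O2 and O1-H1. At C5, C5-O9 drops to a single bond and O2-C5 rises to a double bond. A drawing carries no energy, though, and a sceptic asks what it leaves open. How high does the saddle point stand above the separated molecules? How much energy lies between the two sides? How far do these numbers differ from one level of theory to another?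

The saddle point and the minima on both sides were optimised at B3LYP-D3(BJ)/def2-SVP, in the gas phase, and the other levels here are single points on those geometries. What follows is electronic energy at B3LYP-D3(BJ)/def2-SVP in the gas phase wherever nothing else is named, with each barrier counted from the separated molecules.

What, then, does the climb cost at the geometry's own level? The calculation finds a barrier of 9.6 kcal/mol in electronic energy above the separated molecules at B3LYP-D3(BJ)/def2-SVP in the gas phase. What do the same structures give at another level? A single point brings a barrier of 13.3 kcal/mol in electronic energy above the separated molecules at B3LYP/6-31G(d)//B3LYP-D3(BJ)/def2-SVP in the gas phase. A further single point brings a barrier of 19.6 kcal/mol in electronic energy above the separated molecules at ωB97X-D/6-311+G(d,p)//B3LYP-D3(BJ)/def2-SVP in the gas phase.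

Now the two ends of the step, in the same order of levels. The starting figure is a -49.3 kcal/mol reaction energy in electronic energy between the separate, relaxed molecules of the two sides at B3LYP-D3(BJ)/def2-SVP in the gas phase. Next comes a -50.2 kcal/mol reaction energy in electronic energy between the separate, relaxed molecules of the two sides at B3LYP/6-31G(d)//B3LYP-D3(BJ)/def2-SVP in the gas phase. Then comes a -53.9 kcal/mol reaction energy in electronic energy between the separate, relaxed molecules of the two sides at ωB97X-D/6-311+G(d,p)//B3LYP-D3(BJ)/def2-SVP in the gas phase.

Which way does each barrier differ from the one at the geometry's own level, and by how much? Take the nearer name of the two. Going from B3LYP-D3(BJ)/def2-SVP to B3LYP/6-31G(d)//B3LYP-D3(BJ)/def2-SVP, in electronic energy in the gas phase, raises the barrier, counted from the separated molecules, by 3.7 kcal/mol. For the remaining level, going from B3LYP-D3(BJ)/def2-SVP to ωB97X-D/6-311+G(d,p)//B3LYP-D3(BJ)/def2-SVP, in electronic energy in the gas phase, raises the barrier, counted from the separated molecules, by 10.0 kcal/mol. Outside that comparison, for steps of this kind the more reliable ωB97M-V/def2-TZVP puts the reaction energy about 13 kcal/mol lower than ωB97X-D/6-311+G(d,p) does, which would make it about -67 kcal/mol for this step. ωB97M-V/def2-TZVP also gives this step a barrier of 20.7 kcal/mol, though it may overshoot there.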